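`C[C@H:4]1[CH:9]=[C:3](c2ccccn2)[O:2]1`

A methyl group and one hydrogen sit on C4, which is a stereocentre as drawn in `C[C@H:4]1[CH:9]=[C:3](c2ccccn2)[O:2]1`. Next to it, C9 carries one hydrogen and no other group. C3 carries a pyridine ring, attached through the ring carbon next to the ring nitrogen. O2 carries no group of its own and links C3 to C4. The small ring of the reactant has four members: one oxygen and three carbons. Going round it from the oxygen, the atoms are O2, C3, C9 and C4, and C4 closes the ring back to O2.

The reaction `C[C@H:4]1[CH:9]=[C:3](c2ccccn2)[O:2]1>>C/[CH:4]=[CH:9]/[C:3](c1ccccn1)=[O:2]` opens this ring: O2-C4 breaks, O2-C3 rises to a double bond, C9-C4 rises to a double bond, and C3-C9, the ring double bond of the reactant, drops to a single bond. One bond breaks and none forms between atoms that were apart, so reactant and product are isomers. All the changing bonds lie within the four ring atoms, and the bonds of the pyridine ring are drawn the same on both sides.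

The product `C/[CH:4]=[CH:9]/[C:3](c1ccccn1)=[O:2]` is an open-chain ketone. O2 is now the carbonyl oxygen on C3, and the pyridine ring is still attached to C3, so the carbonyl carbon stands between the pyridine ring and the chain. C9 keeps its hydrogen and links C3 to C4. The methyl group is still attached to C4, which keeps its hydrogen and is now a carbon of the alkene. The stereocentre at C4 is gone in the product, and the stereogenic element there is the new double bond, drawn as (E), with the methyl group and C3 on opposite sides.

54 reactions that we have computed ourselves make up a card of this reaction's class: each, as drawn, a four-electron ring opening of a 2H-oxete, each with a path that joins its two ends; all of them are computed here along the path that forms the new stereogenic double bond in the (E) form, start from a 2H-oxete with two groups, one of them a methyl group, and have 10 to 16 non-hydrogen atoms in all. Energies are electronic energies at ωB97M-V/def2-TZVP//B3LYP-D3(BJ)/def2-SVP in the gas phase; a barrier counts from the minimum at the reactant end of the path. On the card the middle eight tenths of the barriers run from 18.9 kcal/mol to 26.8 kcal/mol, around a median of 24.9 kcal/mol. How far such an estimate carries, the members show: left out in turn and given the median of the others, they are missed by 2.8 kcal/mol on the mean; for 56% of them the estimate lies within two kcal/mol. Made without this reaction, the estimate is 24.9 kcal/mol. Its calculated barrier is 25.5 kcal/mol. Among the card's barriers this one lies inside the span that holds eight of ten. The estimate came out 0.6 kcal/mol too low, a miss smaller than the card's mean error of 2.8 kcal/mol. At the saddle point, O2-C4 measures 1.96 Å to 2.07 Å in eight of ten of the card's reactions, 1.98 Å by the card's estimate and 1.97 Å in the calculation. The saddle point is central, judged by how far the bond changes have come.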